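`C[C:6]#[N+:4][N-:5]c1ccc(F)cc1.FC(F)(F)[C:2]#[N:1]`

Look at the aryl ring, at the carbon opposite the one that carries N5: that is the single position that varies in this series, and four groups are tried there, fluoro, cyano, methoxy and nitro. You can see them on the four starting molecules: `CC#[N+][N-]c1ccc(F)cc1`, `CC#[N+][N-]c1ccc(C#N)cc1`, `CC#[N+][N-]c1ccc(OC)cc1` and `CC#[N+][N-]c1ccc([N+](=O)[O-])cc1`. Each of these meets the same molecule, `N#CC(F)(F)F`. Here is the fluoro member written out with its atom labels: `C[C:6]#[N+:4][N-:5]c1ccc(F)cc1.FC(F)(F)[C:2]#[N:1]>>C[c:6]1[n:4][n:5](-c2ccc(F)cc2)[c:2](C(F)(F)F)[n:1]1`. The labels carry across the series, and you read them the same way in all four.

What do all four share? Two bonds form, C6-N1 and N5-C2. C6 is the carbon that carries the methyl group, and N4 stands between C6 and N5. On the other molecule, N1 and C2 are the two ends of the triple bond, and C2 also carries the trifluoromethyl group. Count round the product, `Cc1nc(C(F)(F)F)n(-c2ccc(F)cc2)n1`: you meet a ring of five atoms, and the aryl group hangs from one of its nitrogens.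

Where does the varied group sit relative to all this? It stands on the aryl ring, and the ring lies between it and N5. The group touches none of the four atoms that gain a bond.

How do the four sort as drawn? The cyano and nitro groups each hold a multiple bond inside the group, and each is joined to the ring through an atom of that multiple bond. The fluoro and methoxy groups hold single bonds alone, and each joins the ring through an atom that has no multiple bond. That gives you two pairs, and two open questions. How high is the barrier in each member? Which other quantity changes from member to member along with it?

We need energies now, and one convention first: unless the sentence names something else, read every energy as electronic energy at ωB97M-V/def2-TZVP on geometries from B3LYP-D3(BJ)/def2-SVP in the gas phase and every barrier as measured from the separated molecules. Begin with the molecule you have in labels: the calculation arrives at a -0.1 kcal/mol barrier in electronic energy above the separated molecules at ωB97M-V/def2-TZVP//B3LYP-D3(BJ)/def2-SVP in the gas phase for the fluoro member. The barrier in electronic energy above the separated molecules at ωB97M-V/def2-TZVP//B3LYP-D3(BJ)/def2-SVP in the gas phase for the cyano member, 0.9 kcal/mol, is higher than that for the methoxy member, -0.4 kcal/mol. Next comes a 1.4 kcal/mol barrier in electronic energy above the separated molecules at ωB97M-V/def2-TZVP//B3LYP-D3(BJ)/def2-SVP in the gas phase for the nitro member. The members span a range of 1.8 kcal/mol between the lowest and the highest value of the barrier in electronic energy above the separated molecules at ωB97M-V/def2-TZVP//B3LYP-D3(BJ)/def2-SVP in the gas phase in the series.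

Now the reaction energies. In rising order of the reaction energy in electronic energy between the separate, relaxed molecules of the two sides at ωB97M-V/def2-TZVP//B3LYP-D3(BJ)/def2-SVP in the gas phase: the methoxy member, -91.6 kcal/mol; the fluoro member, -90.0 kcal/mol; the cyano member, -85.9 kcal/mol, and the nitro member, -85.0 kcal/mol, about the same. Does the reaction energy go along with the barrier here? Among the four members, in every pair that differs in both, the lower barrier in electronic energy above the separated molecules at ωB97M-V/def2-TZVP//B3LYP-D3(BJ)/def2-SVP in the gas phase goes with the lower reaction energy between the separate, relaxed molecules of the two sides.

Turn now to the saddle point itself. For what comes, charges are IAO charges and bond orders are Wiberg bond orders in the IAO basis, at B3LYP-D3(BJ)/def2-SVP. The transition state is early in all four members. How long is the C6-N1 contact at the saddle point? In rising order of the length of C6-N1 at the transition state: the nitro member, 2.20 Å, and the cyano member, 2.21 Å, about the same; the fluoro member, 2.25 Å, and the methoxy member, 2.26 Å, about the same. Does that distance go along with the barrier here? Among the four members, in every pair that differs in both, the lower barrier in electronic energy above the separated molecules at ωB97M-V/def2-TZVP//B3LYP-D3(BJ)/def2-SVP in the gas phase goes with the longer C6-N1 distance at the transition state.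

Take the methoxy member and its two new bonds. C6-N1 at the transition state of the methoxy member, 2.26 Å, is longer than N5-C2, 2.21 Å, and at the transition state of the methoxy member, N5-C2 and C6-N1 are about equally far along.

Now the charge on C6, the atom that bonds to N1. The calculation has C6 with a charge of 0.15 e at the transition state of the fluoro member and C6 with a charge of 0.17 e at the transition state of the cyano member. For the other two it has C6 with a charge of 0.14 e at the transition state of the methoxy member and C6 with a charge of 0.18 e at the transition state of the nitro member. Does the charge on C6 go along with the barrier here? Among the four members, in every pair that differs in both, the lower barrier in electronic energy above the separated molecules at ωB97M-V/def2-TZVP//B3LYP-D3(BJ)/def2-SVP in the gas phase goes with the less positive charge on C6 at the transition state.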